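`c1cncc(-c2cccc([C:5]3=[CH:9][C:1](=[O:2])[C:3](=[O:4])[O:7]3)c2)c1`

The reactant has a ring of five atoms: O7, C3, C1, C9 and C5. C3 carries the carbonyl oxygen O4 and C1 carries the carbonyl oxygen O2, and these two carbonyl carbons are bonded to each other. C3 is also bonded to the ring oxygen O7. C5 carries a benzene ring, which in turn carries a pyridine ring, and C9 next to it bears one hydrogen. The reaction as drawn is `c1cncc(-c2cccc([C:5]3=[CH:9][C:1](=[O:2])[C:3](=[O:4])[O:7]3)c2)c1>>c1cncc(-c2cccc([C:5]([CH:9]=[C:1]=[O:2])=[O:7])c2)c1.[C-:3]#[O+:4]`. The step drawn here, read from left to right, is a loss of carbon monoxide from a furan-2,3-dione to an alpha-oxoketene.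

What must change? O7-C3 breaks and C3-C1 breaks, two bonds in all, and C3 departs with O4 as carbon monoxide. C9-C5 drops to a single bond, C1-C9 rises to a double bond and O7-C5 rises to a double bond.

What could be expected from these structures? The forecaster reasoned that opening the small ring and forming the very strong triple bond of carbon monoxide would favour the products. It reasoned that a ketene was a less stable arrangement than the ketone and ester pair. The forecaster concluded that the products should lie above the reactant in electronic energy. The forecaster reasoned that this step would need fairly hot conditions. It reasoned that the weaker O7-C3 bond would break ahead of C3-C1. It thought that this would keep the barrier from climbing further.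

How high is the saddle point? What follows is electronic energy at ωB97M-V/def2-TZVP on geometries from B3LYP-D3(BJ)/def2-SVP in the gas phase wherever nothing else is named, with each barrier counted from the reactant at its lowest located minimum. The calculation gives a 28.0 kcal/mol barrier in electronic energy above the reactant at its lowest located minimum at ωB97M-V/def2-TZVP//B3LYP-D3(BJ)/def2-SVP in the gas phase. The blind forecast of 33.0 kcal/mol for the barrier in electronic energy above the reactant at its lowest located minimum at ωB97M-V/def2-TZVP//B3LYP-D3(BJ)/def2-SVP in the gas phase came out 5.0 kcal/mol too high.

What does that barrier become in other kinds of energy? Zero-point energy comes in first and gives a 25.3 kcal/mol barrier in electronic energy with zero-point energy above the reactant at its lowest located minimum at ωB97M-V/def2-TZVP//B3LYP-D3(BJ)/def2-SVP in the gas phase. Enthalpy is next, with a 26.0 kcal/mol barrier in enthalpy above the reactant at its lowest located minimum at ωB97M-V/def2-TZVP//B3LYP-D3(BJ)/def2-SVP in the gas phase. The free energy of activation is the free-energy difference between the saddle point and the reactant, the quantity that enters the rate of the step. The harmonic treatment gives a 23.5 kcal/mol barrier in free energy (harmonic, 1 atm) above the reactant at its lowest located minimum at ωB97M-V/def2-TZVP//B3LYP-D3(BJ)/def2-SVP in the gas phase. Treating the low modes after Grimme gives a 24.2 kcal/mol barrier in free energy (low modes after Grimme, 1 atm) above the reactant at its lowest located minimum at ωB97M-V/def2-TZVP//B3LYP-D3(BJ)/def2-SVP in the gas phase. On the standard state, the harmonic treatment has a 23.5 kcal/mol barrier in free energy (harmonic, 1 M) above the reactant at its lowest located minimum at ωB97M-V/def2-TZVP//B3LYP-D3(BJ)/def2-SVP in the gas phase. The low-mode treatment then has a 24.2 kcal/mol barrier in free energy (low modes after Grimme, 1 M) above the reactant at its lowest located minimum at ωB97M-V/def2-TZVP//B3LYP-D3(BJ)/def2-SVP in the gas phase.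

What do other levels make of the same geometries? Keeping the structures of the saddle point and of the minima on both sides as B3LYP-D3(BJ)/def2-SVP gave them, the barrier in electronic energy above the reactant at its lowest located minimum in the gas phase is 28.3 kcal/mol at B3LYP-D3(BJ)/def2-SVP, 27.6 kcal/mol at B3LYP/6-31G(d), 27.3 kcal/mol at B3LYP-D3(BJ)/6-31G(d), 30.8 kcal/mol at M06-2X/6-31G(d) and 28.0 kcal/mol at ωB97M-V/def2-TZVP. Three of these entries have a shift of their own. To begin with, set against B3LYP-D3(BJ)/def2-SVP, B3LYP/6-31G(d)//B3LYP-D3(BJ)/def2-SVP moves the barrier, counted from the reactant at its lowest located minimum, by 0.7 kcal/mol, which counts as about the same, both in electronic energy in the gas phase. Next, set against B3LYP-D3(BJ)/def2-SVP, B3LYP-D3(BJ)/6-31G(d)//B3LYP-D3(BJ)/def2-SVP moves the barrier, counted from the reactant at its lowest located minimum, by 0.9 kcal/mol, which counts as about the same, both in electronic energy in the gas phase. Then, set against B3LYP-D3(BJ)/def2-SVP, M06-2X/6-31G(d)//B3LYP-D3(BJ)/def2-SVP raises the barrier, counted from the reactant at its lowest located minimum, by 2.6 kcal/mol, both in electronic energy in the gas phase.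

Where does the step lead? The path closes with a reaction energy in electronic energy between the minima at the two ends of the path at ωB97M-V/def2-TZVP//B3LYP-D3(BJ)/def2-SVP in the gas phase that comes to 12.2 kcal/mol. The level of the geometries has a reaction energy in electronic energy between the minima at the two ends of the path at B3LYP-D3(BJ)/def2-SVP in the gas phase that comes to 18.9 kcal/mol. The two sides also have a reaction energy in electronic energy between the separate, relaxed molecules of the two sides at ωB97M-V/def2-TZVP//B3LYP-D3(BJ)/def2-SVP in the gas phase that comes to 14.1 kcal/mol. The blind forecast of 6.0 kcal/mol for the reaction energy in electronic energy between the separate, relaxed molecules of the two sides at ωB97M-V/def2-TZVP//B3LYP-D3(BJ)/def2-SVP in the gas phase came out 8.1 kcal/mol too low.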